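Which groups sit on or next to the reacting atoms of `C[C@@H:5]1[CH:4]=[C:1](c2ncco2)[CH2:7][S:8]1(=O)=O>>C/[CH:5]=[CH:4]/[C:1](c1ncco1)=[CH2:7].O=[S:8]=O`? S8 carries two doubly bonded oxygens, C5 carries a methyl group and one hydrogen, C7 carries two hydrogens, and C1, next to C7 and C4, carries an oxazole ring, joined through the carbon between its nitrogen and oxygen.

The step drawn here, read from left to right, is a cheletropic loss of sulfur dioxide from a 3-sulfolene to a diene.

What is each molecule? The reactant `C[C@@H:5]1[CH:4]=[C:1](c2ncco2)[CH2:7][S:8]1(=O)=O` is a five-membered ring of S8, C5, C4, C1 and C7, with a double bond between C4 and C1, and C5 is a stereocentre as drawn. On the other side stand two separate molecules: the open-chain diene `C=C(/C=C/C)c1ncco1` and sulfur dioxide `O=S=O`.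

Which bonds are gone? C5-S8 breaks and C7-S8 breaks, and S8 leaves with its two oxygens.

Which bonds are new? No bond forms between atoms that were apart. C5-C4 rises to a double bond, C1-C7 rises to a double bond, and C4-C1 drops to a single bond. The chain of the diene runs from the methyl group through C5, C4 and C1 to the methylene end C7, and the C5-C4 double bond is drawn trans.

The comparison is of electronic energies in the gas phase; the two levels differ in how the energy is computed, not in the structures: the geometries are those of B3LYP-D3(BJ)/def2-SVP; a reaction energy is the difference between the separate, relaxed molecules of the two sides.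

For this step the calculation gives a reaction energy of 10.0 kcal/mol at B3LYP-D3(BJ)/def2-SVP and of 14.7 kcal/mol at B3LYP-D3(BJ)/def2-TZVP: the reaction energy shifts by +4.7 kcal/mol.

In this class, with 493 steps counted, the shift has a median of +4.1 kcal/mol, eight of ten from +2.3 kcal/mol to +5.6 kcal/mol; among those counted, this step lies inside that span.

As to a further step of the class, the class's rule gives that step's reaction energy at B3LYP-D3(BJ)/def2-TZVP as the one at B3LYP-D3(BJ)/def2-SVP plus 4.1 kcal/mol, with a margin of 1.8 kcal/mol (how far that span reaches from its median); the margin is on the shift between the two levels alone, not on how accurate either level is.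

For this step the rule yields 10.0 kcal/mol plus 4.1 kcal/mol, that is 14.1 kcal/mol; the calculation at B3LYP-D3(BJ)/def2-TZVP has 14.7 kcal/mol, 0.6 kcal/mol away, inside the margin.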